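`Brc1ccc([C@@H:6]2[CH:1]=[CH:9][S:7]2)cc1`

Note to self, reading the drawing: a para-bromophenyl group sits on C6, which also carries one hydrogen. S7, bonded to C6, has no substituent, and C9 and C1 each carry one hydrogen. The step: `Brc1ccc([C@@H:6]2[CH:1]=[CH:9][S:7]2)cc1>>Brc1ccc(/[CH:6]=[CH:1]/[CH:9]=[S:7])cc1`. The step drawn here, read from left to right, is a four-electron ring opening of a 2H-thiete. The reactant `Brc1ccc([C@@H:6]2[CH:1]=[CH:9][S:7]2)cc1` is a four-membered ring of three carbons and one sulfur, with one carbon-carbon double bond in the ring. The product `[S:7]=[CH:9]/[CH:1]=[CH:6]/c1ccc(Br)cc1` is an open chain, a thioaldehyde: three carbons in a row, sulfur doubly bonded at one end and the aryl ring at the other. One bond is gone outright: S7-C6 breaks, and that opens the ring. No pair of atoms is newly joined on the product side; the other changes are changes of drawn bond order. C1-C6 rises to a double bond, S7-C9 rises to a double bond, and C9-C1 drops to a single bond. The stereocentre drawn at C6 is gone on the product side, and the C1-C6 double bond is drawn trans, with the aryl group on C6 opposite C9 on C1. S7 ends with one bond, the double bond to C9. Geometries, harmonic frequencies and energies are all computed at B3LYP-D3(BJ)/def2-SVP in the gas phase; for both reaction energies the reactant side's energy is taken off the product side's: a difference between the reactant and the product, each at its lowest located minimum; throughout this class one molecule becomes another; each species counts as an ideal gas at 1 atm, 298.15 K. For this step the calculation gives a reaction energy of -14.5 kcal/mol in electronic energy and of -14.9 kcal/mol in free energy: its correction is -0.4 kcal/mol. The number of molecules stays the same, so translation and nearly all rotation carry over: the entropy term alone comes to -0.9 kcal/mol; beside the entropy term stands +0.5 kcal/mol of zero-point energy and thermal enthalpy. For the 14,077 computed steps of whatever class in which one molecule becomes another, the largest with 26 non-hydrogen atoms, the middle one of the corrections is 0.0 kcal/mol; four in five stay between -1.7 kcal/mol and +2.8 kcal/mol; for a step whose class is not counted, that gives: the electronic reaction energy as it stands, margin 2.8 kcal/mol. Within the class, over 52 counted steps, the correction has its median at -0.9 kcal/mol; -1.5 kcal/mol to -0.2 kcal/mol holds four of five; this step lies inside that range. The reaction energy in free energy of a further step of this class is estimated by its electronic reaction energy less 0.9 kcal/mol, the margin being 0.7 kcal/mol (how far that range reaches from its median); such a margin covers the correction alone and says nothing of how accurate either reaction energy is. This step by the coarser rule: -14.5 kcal/mol unchanged, against -14.9 kcal/mol from the calculation, a gap of 0.4 kcal/mol, inside that rule's margin of 2.8 kcal/mol. By the class's rule the estimate is -14.5 kcal/mol less 0.9 kcal/mol, or -15.4 kcal/mol: a gap of 0.5 kcal/mol to the computed -14.9 kcal/mol, inside that rule's margin of 0.7 kcal/mol; here the coarser rule comes nearer. With the geometries unchanged, a better level, ωB97M-V/def2-TZVP, gives this step an electronic reaction energy of -6.7 kcal/mol.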